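Before any claim, look at what is drawn: `C=CCCC/C=C\[C@H](O)C#CC#C[C@@H](C=C)[OH:6].Cn1cc[n+:2]([C:3](C)=O)c1.CC(=O)[O-:7]>>C=CCCC/C=C\[C@H](O)C#CC#C[C@@H](C=C)[O:6][C:3](C)=O.CC(=O)[OH:7].Cn1cc[n:2]c1`. O6 is the hydroxyl oxygen of the substrate, and H6 is its hydrogen. The carbon bearing O6 also carries a vinyl group and an alkyne carbon of a chain with two triple bonds. Another hydroxyl group, on the other side of that chain, carries no label. C3 is the carbonyl carbon of the acetyl methylimidazolium: it bears a methyl group and a carbonyl oxygen, and it is bonded to N2 of the ring. The cation has a positive formal charge, drawn on N2. O7 is an oxygen of the acetate, and it carries the negative charge.

The step is an acyl transfer from an acyl imidazolium ion to an alcohol, with a carboxylate taking the proton.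

Which bonds must change? O6-C3 and H6-O7 form; C3-N2 and O6-H6 break.

What can be said from the drawing alone? The forecaster was shown the structures, the changing bonds, the method and what was asked, but no number. The forecaster reasoned that the acetate would be held tightly against the cation in the gas phase, and that this attraction would raise the barrier somewhat. The forecaster judged that a highly electrophilic acyl group and a strongly basic acetate would offset that cost. It expected the strongly downhill change to three neutral molecules to help as well. The forecaster thought the methylimidazole an excellent neutral leaving group. It concluded that departure should have begun at the transition state, with C3-N2 stretched there. The forecaster reasoned that positive charge developing on O6 would be unfavourable, and that acetate would be strongly basic in the gas phase. It expected O6-H6 to be substantially stretched at the saddle point.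

What do the two breaking bonds measure before anything changes? The computation returns a C3-N2 distance of 1.45 Å at the path's reactant end and O6-H6 at 1.00 Å at the path's reactant end.

And at the saddle point? The optimised structure has 2.08 Å for O6-C3 and 1.09 Å for H6-O7 and 1.50 Å for C3-N2 and 1.37 Å for O6-H6 in the transition structure. For the carbon-nitrogen bond, the forecast of 1.72 Å for C3-N2 is 0.22 Å longer than the calculated value. The guess of 1.25 Å for O6-H6 is 0.12 Å shorter than the calculated value.

How much bonding is present at these distances? The bond orders are of Wiberg's kind, from GFN2-xTB. Around C3 the saddle point shows an O6-C3 bond order of 0.27 at the transition state and a C3-N2 bond order of 0.85. Across the proton it shows an O6-H6 bond order of 0.23 and an H6-O7 bond order of 0.59.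

What does this arrangement cost? Barriers count from the minimum on the reactant side, as gas-phase electronic energy; at the start of the path the molecules form one complex. The energies and geometries come from a neural network potential named OrbMol v2. The potential imitates ωB97M-V with def2-TZVPD. Each electronic energy holds a correction from a small network taught on like steps at the potential's target DFT level. The climb comes out as a barrier of 7.8 kcal/mol. The blind guess of 13.0 kcal/mol for the barrier lies 5.2 kcal/mol over the calculated value. The start is one located arrangement of the partners, in one conformer, which need not be the lowest.

Where does the step finish? The calculation reports an energy of reaction of -10.9 kcal/mol, from the first minimum to the last, with the products still together as one complex. Zero-point energy is missing from the electronic energies, while a hydrogen moves in this step. The path ends with the imidazole off the carbon, and a shallow adduct in between cannot be ruled out at the reference level.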